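Student: Which bonds have to be made and broken in `C[C:5]1=[CH:3][C@H:8](c2ccccc2)[S:7](=O)(=O)[CH2:1]1>>C[C:5](/[CH:3]=[CH:8]/c1ccccc1)=[CH2:1].O=[S:7]=O`, and what is each molecule on the two sides?

Tutor: Two bonds have to break, C8-S7 and C1-S7, and both of them end at S7. As drawn, from left to right, this step is a cheletropic loss of sulfur dioxide from a 3-sulfolene to a diene.

The reactant is a five-membered ring of four carbons and one sulfur. S7 carries two oxygens, each drawn with a double bond, and it is joined to C8 and C1. C8 bears a phenyl group and one hydrogen, and it is a stereocentre as drawn. C1 is a methylene group. C5 bears a methyl group and is joined by the ring's double bond to C3, which carries one hydrogen.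

On the product side, S7 stands apart from every carbon as sulfur dioxide, with its two oxygens. No pair of atoms that was unbonded in the reactant is bonded here. The other product is an open-chain diene, with C8, C3, C5 and C1 in a row. C8-C3 rises to a double bond, drawn trans, with the phenyl group at one end and C5 at the other. C3-C5 drops to a single bond. C5-C1 rises to a double bond, and C1 is now a methylene end.

The comparison is of electronic energies in the gas phase; a reaction energy is the difference between the separate, relaxed molecules of the two sides; the geometries come from B3LYP-D3(BJ)/def2-SVP and stay the same at both levels. This step's reaction energy is 5.9 kcal/mol at B3LYP-D3(BJ)/def2-SVP and 15.5 kcal/mol at ωB97M-V/def2-TZVP: a shift of +9.6 kcal/mol. Within the class, over 493 counted steps, shifts run from +7.6 kcal/mol to +10.1 kcal/mol in eight cases of ten, with a median of +8.8 kcal/mol; among those counted, this step lies inside that span. Given a further step of the class, its reaction energy at B3LYP-D3(BJ)/def2-SVP plus 8.8 kcal/mol stands for the one at ωB97M-V/def2-TZVP, usually to within 1.3 kcal/mol, that span's farthest reach from its median; the margin is on the shift between the two levels alone, not on how accurate either level is. For this step the rule yields 5.9 kcal/mol plus 8.8 kcal/mol, that is 14.7 kcal/mol, where ωB97M-V/def2-TZVP gives 15.5 kcal/mol; the two values lie 0.8 kcal/mol apart, inside the margin.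

How often such an estimate holds was counted on some computed cases of the class; for further cases it may hold less often.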